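We begin with what the forecaster has in front of it: the structures and the bonds that change, and none of the calculation's numbers. So let us write on the board what it sees: `O(c1ccc2cc(Cn3c(CC)[c:4]([O-:3])c(cc3)=O)c(oc2c1)=O)C.C[CH2:1][Br:7]>>[CH2:1]([O:3][c:4]1c(n(ccc1=O)Cc1c(oc2cc(ccc2c1)OC)=O)CC)C.[Br-:7]`. The drawing shows a halide displacement at carbon by an aryloxide. The substrate holds a six-membered ring with one nitrogen in it. On that ring the anionic oxygen is O3, bonded to C4. In bromoethane the carbon bearing the bromine is C1. As drawn, O3-C1 forms and C1-Br7 breaks.

Now we turn to the forecaster's reasoning. The forecaster pictured one substitution step with O3 attacking C1 from the back. It reasoned that the charge on O3 would be spread over the ring and, mistakenly, over the neighbouring carbonyl, which is only cross-conjugated with O3, and it concluded that this oxygen should be a weak nucleophile. The forecaster judged that the methyl group on C1 should add to the barrier. It argued that a delocalized anion must give up its stabilization, and that the bromide should get no help as it departs. The forecaster reasoned that these costs should add up to its figure for the barrier. It expected a weak nucleophile to give a step close to thermoneutral. The forecaster inferred that the transition state should have C1-Br7 clearly stretched from its reactant value and O3-C1 well above its product value.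

Now we turn to the calculation. A neural network potential named OrbMol v2 provided both energies and geometries. Counting starts at the two partners' complex, with gas-phase electronic energy, if nothing else is said. How high is the climb? The computation returns a barrier of 11.5 kcal/mol. The blind forecast of 19.0 kcal/mol for the barrier turned out 7.5 kcal/mol too high. The path started from a single starting conformer.

Next we look at the bonds themselves. Bond orders (Wiberg) and charges are those of GFN2-xTB. The saddle point has an O3-C1 bond order of 0.27 in the transition structure, a C1-Br7 bond order of 0.53 and a C4-O3 bond order of 1.32. Between the two partners, the substrate has given up charge at the transition state, and the bromoethane has taken up charge at the saddle point.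

That leaves the two lengths on the board. On the oxygen side we read an O3-C1 distance of 1.44 Å at the end of the path and an O3-C1 distance of 2.13 Å at the transition state. The forecast of 2.00 Å for O3-C1 ended up 0.13 Å too short. On the bromine side we read a C1-Br7 distance of 1.99 Å in the path's first minimum and a C1-Br7 distance of 2.42 Å in the transition state. The forecast of 2.37 Å for C1-Br7 was 0.05 Å too short. The potential imitates ωB97M-V in def2-TZVPD.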